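In `c1c(C)ccc2c1nc(-c1nn[c:6](o1)[O-:5])o2.C=C[CH2:8][Br:4]>>C=C[CH2:8][O:5][c:6]1oc(-c2oc3ccc(C)cc3n2)nn1.[Br-:4]` two bonds are at stake: O5-C8 forms and C8-Br4 breaks. What happens here is a substitution of halide by an aryloxide. In the substrate O5 carries the formal negative charge and is bonded to C6 of a five-membered ring that holds two nitrogens and one further oxygen; the other ring carbon is joined to a fused ring system bearing a methyl group. In the allyl bromide C8 is the methylene carbon, bonded to Br4 and to the vinyl group. In the products O5 bridges C6 and C8, and Br4 stands as bromide with the negative charge. How high is the saddle point between these two sides? In which kind of energy is that height read, and from which zero? For these questions, the measure is gas-phase electronic energy, from the isolated molecules, except where stated. Behind both energies and geometries stands OrbMol v2 (a neural network potential). For the step as drawn, the computation gives a barrier of 6.9 kcal/mol in electronic energy above the isolated molecules. Electronic energy is the bare kind, and the next kind at hand is free energy. Its low modes are treated after Grimme: each vibration receives an entropy between that of a harmonic oscillator and that of a free rotor, the softer the vibration the closer to the rotor, while zero-point energy and enthalpy stay harmonic. The same saddle point then carries a barrier of 20.7 kcal/mol in free energy (298 K and 1 atm, Grimme's treatment of low modes) above the isolated molecules. The barrier counted from the isolated molecules climbs by 13.8 kcal/mol as free energy takes the place of electronic energy. The zero of the count is a choice too. Two partners offer the isolated molecules and the bound pair that they form. What height does the saddle point have above that pair? The calculation places it at a barrier of 18.0 kcal/mol in electronic energy above the partners' complex. Counting from the partners' complex instead of the isolated molecules puts 11.1 kcal/mol on the electronic barrier. The free-energy counterpart is a barrier of 19.6 kcal/mol in free energy above the two partners' complex. The path was followed from a single initial conformer. The potential was trained to match ωB97M-V with def2-TZVPD.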